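Class, the forecaster's first thought on seeing these structures would go to the carboxylate carbon and its neighbour: `CC(C)[C@@:7](CC#N)([C:9](=[O:4])[O-:6])[N+:8](=O)[O-:5]>>CC(C)[C:7](CC#N)=[N+:8]([O-])[O-:5].[C:9](=[O:4])=[O:6]`. As drawn, from left to right, this step is a loss of carbon dioxide from a nitroacetate anion. You can read the essentials off the drawing yourself. C7 carries the isopropyl group, the cyanomethyl group, the nitro group and the carboxylate. C9-C7 breaks, and C9 leaves as carbon dioxide. On the right-hand side C7-N8 rises to a double bond, O6-C9 rises to a double bond, and the double bond from N8 to the unlabelled nitro oxygen drops to a single bond.

So where does the electron pair of the breaking bond go? The forecaster reasoned that the pair would stay on C7. It pictured C7 flattening as the bond lengthened, with the pair pushing into the nitrogen-oxygen system. The forecaster judged the nitro group to be the decisive substituent. It reasoned that this strong acceptor would let the charge of the carboxylate move onto oxygen at small penalty. A carbon-carbon bond would still have to be broken, and that cost should work against the acceptor.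

How high should the barrier be, then? The forecaster expected a barrier set by the balance of those two, the strong acceptor on one side and the cost of cleavage on the other. And what should the saddle point look like? The forecaster reasoned that a good sink for the pair should keep the transition state from being pushed toward products. It expected the transition state near the middle of the path, and it expected a C9-C7 distance to match.

Now you leave the forecast and turn to the calculation. The level is ωB97M-V/def2-TZVP//B3LYP-D3(BJ)/ma-def2-SVP (with p functions on hydrogen) in a conductor-like polarizable continuum model of water, the energies are given in electronic energy and a barrier is counted from the minimum at the reactant end of the path, unless something else is named; the geometries were optimised in that medium too.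

How high is the climb? The calculation gives a barrier that comes to 14.5 kcal/mol in electronic energy above the minimum at the reactant end of the path at ωB97M-V/def2-TZVP//B3LYP-D3(BJ)/ma-def2-SVP (with p functions on hydrogen) in a conductor-like polarizable continuum model of water. The blind forecast of 20.0 kcal/mol for the barrier in electronic energy above the minimum at the reactant end of the path at ωB97M-V/def2-TZVP//B3LYP-D3(BJ)/ma-def2-SVP (with p functions on hydrogen) in a conductor-like polarizable continuum model of water turned out 5.5 kcal/mol too high. The step as a whole comes with a reaction energy of 7.7 kcal/mol in electronic energy between the minima at the two ends of the path at ωB97M-V/def2-TZVP//B3LYP-D3(BJ)/ma-def2-SVP (with p functions on hydrogen) in a conductor-like polarizable continuum model of water. The path runs in one stage.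

Next, look at the breaking bond itself. The optimised structures have C9-C7 measuring 1.61 Å at the reactant end of the path and C9-C7 measuring 2.28 Å at the transition state. The forecast of 2.05 Å for C9-C7 turned out 0.23 Å too short.

Now for the electrons. By bond order is meant the Wiberg bond order in the IAO basis, by charge the IAO charge, at B3LYP-D3(BJ)/ma-def2-SVP (with p functions on hydrogen). What do the two central carbons carry? C7 has 0.02 e on C7 at the reactant end of the path and -0.07 e on C7 at the transition state. C9 has 0.52 e on C9 at the reactant end of the path and 0.62 e on C9 at the transition state.

What about the bonds at the saddle point? You find a bond order of 0.23 for C9-C7, and C9-C7 stands at 73% of its change in bond order. The departing carbon dioxide unit has a bond order of 1.79 for O6-C9 and a bond order of 1.80 for C9-O4. Around the nitrogen the structure has a bond order of 1.23 for C7-N8 and a bond order of 1.30 for N8-O5.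

Where does this place the saddle point on the path? The blind forecast that the transition state would be central does not hold: this is a late transition state.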